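Two trifluoromethyl groups sit at one end of the reacting carbons in this reaction: `C=C/[CH:7]=[CH:5]\[CH:4]=[C:3](\C(F)(F)F)[CH2:1]C(F)(F)F>>C=C[CH2:7]/[CH:5]=[CH:4]\[C:3](C(F)(F)F)=[CH:1]\C(F)(F)F`. The step drawn here, read from left to right, is a [1,5]-sigmatropic hydrogen shift. The reactant is an open-chain triene. The five labelled carbons C1, C3, C4, C5 and C7 form an unbroken chain, with H1 on C1 at one end and C7 at the other. One trifluoromethyl group stands directly on C3, a carbon with no hydrogen of its own. The other stands on C1, a methylene carbon that bears H1 and one further hydrogen and is joined to C3 by a single bond. C3 is joined to C4 by a double bond, C4 to C5 by a single bond, and C5 to C7 by a double bond. C4, C5 and C7 each bear one hydrogen. C7 also carries a vinyl group, the remaining double bond of the triene, which lies outside the named atoms and is drawn unchanged on both sides. Two double bonds carry a drawn geometry that is cis: across C3-C4, C1 and C5 stand on the same side, and across C5-C7, C4 and the vinyl group stand on the same side. In the step, H1-C1 breaks and H1-C7 forms. Along the chain, C1-C3 rises to a double bond, C3-C4 drops to a single bond, C4-C5 rises to a double bond, and C5-C7 drops to a single bond. The product, `C=C[CH2:7]/[CH:5]=[CH:4]\[C:3](=[CH:1]\C(F)(F)F)C(F)(F)F`, has its new double bonds at C1-C3 and C4-C5, linked through C3-C4. C1 now bears one hydrogen and its trifluoromethyl group, and C7 is a methylene carbon between C5 and the vinyl group. In this class one molecule passes through the saddle point; level, geometries and harmonic frequencies: B3LYP-D3(BJ)/def2-SVP; an ideal gas, 298.15 K, 1 atm; barriers count from the reactant at its lowest located minimum. A Gibbs free energy of activation adds to the electronic barrier the changes in zero-point energy, thermal enthalpy and, times minus the temperature, entropy. This reaction's barrier: 45.3 kcal/mol in electronic energy, 43.1 kcal/mol in free energy; the correction is -2.2 kcal/mol. 610 reactions of the class are counted: their median correction is -1.9 kcal/mol, and four of five run from -2.9 kcal/mol to -1.1 kcal/mol; here it lies inside that range. A margin of 1.0 kcal/mol around the electronic barrier less 1.9 kcal/mol took in at least four in five of these reactions: keep it for a further reaction. For this reaction the median correction gives 43.4 kcal/mol, the computed barrier 43.1 kcal/mol: a gap of 0.3 kcal/mol, inside the margin.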